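Two new bonds have to be made in `FC(F)(F)[C:3]([CH:6]=[CH2:5])=[CH2:7].C[C:9](C=O)=[CH2:4]>>C[C@:9]1(C=O)[CH2:5][CH:6]=[C:3](C(F)(F)F)[CH2:7][CH2:4]1`: C5-C9 and C7-C4. The C5-C6, C3-C7 and C9-C4 double bonds each drop to a single bond, and C6-C3 rises to a double bond. C3 carries the trifluoromethyl group, C9 carries a methyl group and a formyl group, and the product holds a six-membered ring running through C9, C5, C6, C3, C7 and C4. The step drawn here, read from left to right, is a Diels-Alder reaction. The transition state in the calculation is endo, with formyl as the reference group, and s-cis, and its reacting atoms form a ring of six atoms.

Once the structures are read, three questions stay open. How high is the barrier on the way to this ring? From which starting point is it counted? How far does the figure move from one level of theory to another?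

The setting, unless another is named: electronic energy, ωB97M-V/def2-TZVP//B3LYP-D3(BJ)/def2-SVP, the gas phase, with a barrier measured from the separated molecules. On that footing the calculation arrives at a barrier of 18.4 kcal/mol in electronic energy above the separated molecules at ωB97M-V/def2-TZVP//B3LYP-D3(BJ)/def2-SVP in the gas phase. That figure depends on its zero. The two partners also form a complex, the minimum at the reactant end of the path, and this minimum offers a second place to start the count. The same saddle point then carries a barrier of 18.8 kcal/mol in electronic energy above the complex of the two partners at ωB97M-V/def2-TZVP//B3LYP-D3(BJ)/def2-SVP in the gas phase. How far apart do the two zeros lie? Counted from the complex of the two partners the barrier in electronic energy at B3LYP-D3(BJ)/def2-SVP in the gas phase is 2.2 kcal/mol higher than counted from the separated molecules. The depth of the complex is no sharp number here: in a double-zeta basis close partners borrow each other's basis functions, and that lowers both the complex and the transition state by a few kcal/mol against the separated molecules.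

The second variable is the level of theory, with the geometries kept as they are. What does each level make of the same saddle point? On the geometries optimised at B3LYP-D3(BJ)/def2-SVP, the saddle point's and those of the minima on both sides, the barrier in electronic energy above the separated molecules in the gas phase comes to 10.5 kcal/mol at B3LYP-D3(BJ)/def2-SVP, 13.6 kcal/mol at M06-2X/6-31G(d), 17.6 kcal/mol at M06-2X/def2-TZVP, 12.5 kcal/mol at PBE0-D3(BJ)/def2-TZVP and 18.4 kcal/mol at ωB97M-V/def2-TZVP. Each of these can be set against the level that produced the geometries. Set against B3LYP-D3(BJ)/def2-SVP, M06-2X/6-31G(d)//B3LYP-D3(BJ)/def2-SVP raises the barrier, counted from the separated molecules, by 3.1 kcal/mol; both barriers are in electronic energy in the gas phase. For the same functional with its other basis set, set against B3LYP-D3(BJ)/def2-SVP, M06-2X/def2-TZVP//B3LYP-D3(BJ)/def2-SVP raises the barrier, counted from the separated molecules, by 7.1 kcal/mol; both barriers are in electronic energy in the gas phase. The third comparison runs the same way: set against B3LYP-D3(BJ)/def2-SVP, PBE0-D3(BJ)/def2-TZVP//B3LYP-D3(BJ)/def2-SVP raises the barrier, counted from the separated molecules, by 2.0 kcal/mol; both barriers are in electronic energy in the gas phase.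

What remains is where the step leads. The step shows a reaction energy that comes to -37.8 kcal/mol in electronic energy between the minima at the two ends of the path at B3LYP-D3(BJ)/def2-SVP in the gas phase. The step ends with a reaction energy that comes to -40.8 kcal/mol in electronic energy between the minima at the two ends of the path at ωB97M-V/def2-TZVP//B3LYP-D3(BJ)/def2-SVP in the gas phase.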